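`CC(=O)[N-:1]/[N+:7](C)=[N:4]/C.C[C:8]#[C:6]C(F)(F)F`

I start with what is drawn. N1 carries the acetyl group and the negative formal charge. N7 carries a methyl group and the positive formal charge. N4 carries a methyl group. On the alkyne, C8 carries a methyl group and C6 carries the fluoroalkyl group. I write out the trifluoromethyl case: `CC(=O)[N-:1]/[N+:7](C)=[N:4]/C.C[C:8]#[C:6]C(F)(F)F>>CC(=O)[N:1]1[N:7](C)[N:4](C)[C:6](C(F)(F)F)=[C:8]1C`. Two bonds must form, N4-C6 and N1-C8, and the ring that closes has five atoms. The difluoromethyl member uses the alkyne `C[C:8]#[C:6]C(F)F` and keeps the same partner. That is the one change. It sits on C6, an atom that receives a new bond from N4.

What could one foresee from this? The forecaster reasoned that the dipole would donate into the alkyne. It thought that a lower acceptor level would speed the reaction. It judged that the trifluoromethyl group would withdraw more strongly than the difluoromethyl group. The forecaster concluded that the trifluoromethyl member would have the lower barrier, and it guessed the size of the gap as well.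

Unless something else is named, an energy here is an electronic energy at ωB97M-V/def2-TZVP on geometries from B3LYP-D3(BJ)/def2-SVP in the gas phase, and a barrier is counted from the complex of the two partners. On the ordering of the two members, the blind forecast that the trifluoromethyl member would have the lower barrier holds: the barrier in electronic energy above the complex of the two partners at ωB97M-V/def2-TZVP//B3LYP-D3(BJ)/def2-SVP in the gas phase for the trifluoromethyl member, 15.9 kcal/mol, is lower than that for the difluoromethyl member, 17.4 kcal/mol. Now the size of the difference. In the calculation, the barrier in electronic energy above the complex of the two partners at ωB97M-V/def2-TZVP//B3LYP-D3(BJ)/def2-SVP in the gas phase of the difluoromethyl member lies 1.5 kcal/mol above that of the trifluoromethyl member. The blind forecast of 2.0 kcal/mol for the gap by which the trifluoromethyl member would lie below the other, both barriers taken in electronic energy above the complex of the two partners at ωB97M-V/def2-TZVP//B3LYP-D3(BJ)/def2-SVP in the gas phase, came out 0.5 kcal/mol too large, which counts as a hit.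

Next, each transition state, one bond at a time. The group sits on C6. I go to N4-C6 and read N1-C8 beside it. The optimised structures give the distances: N4-C6 at the transition state of the trifluoromethyl member, 2.17 Å, and N1-C8, 2.20 Å, are about the same. For the other member, N4-C6 at the transition state of the difluoromethyl member, 2.18 Å, and N1-C8, 2.19 Å, are about the same.

How far has each forming bond come? Bond orders are Wiberg bond orders in the IAO basis, at B3LYP-D3(BJ)/def2-SVP. At the transition state of the trifluoromethyl member, N4-C6 and N1-C8 are about equally far along. At the transition state of the difluoromethyl member, N4-C6 and N1-C8 are about equally far along. Where do the saddle points sit on the path? The transition state is early in both members. Setting the two side by side, the two members are about the same in the N4-C6 distance, the N1-C8 distance, the mean share of their change in bond order that the two forming bonds have made and the synchronicity, all at the transition state.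

Where does the step end? It ends in the ring `CC(=O)N1C(C)=C(C(F)(F)F)N(C)N1C` or the ring `CC(=O)N1C(C)=C(C(F)F)N(C)N1C`. The reaction energy in electronic energy between the minima at the two ends of the path at ωB97M-V/def2-TZVP//B3LYP-D3(BJ)/def2-SVP in the gas phase for the trifluoromethyl member, -51.2 kcal/mol, is lower than that for the difluoromethyl member, -50.1 kcal/mol.

One more look, now at the level that produced the structures. The calculation brings the trifluoromethyl member to a barrier of 14.3 kcal/mol in electronic energy above the complex of the two partners at B3LYP-D3(BJ)/def2-SVP in the gas phase for the trifluoromethyl member. The difluoromethyl member shows a barrier of 15.8 kcal/mol in electronic energy above the complex of the two partners at B3LYP-D3(BJ)/def2-SVP in the gas phase for the difluoromethyl member.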